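The two reactions are these: `[CH2:1]=[N+:2]=[N-:5].FC(F)[C:4]#[CH:3]>>FC(F)[C:4]1=[CH:3][N:5]=[N:2][CH2:1]1` and `CC(C)(C)[CH:1]=[N+:2]=[N-:5].FC(F)[C:4]#[CH:3]>>CC(C)(C)[C@H:1]1[N:2]=[N:5][CH:3]=[C:4]1C(F)F`. The two reactions drawn here belong to one class: read from left to right, each is a 1,3-dipolar cycloaddition of a diazo compound to an alkyne.

One group separates the two drawings: where the hydrogen member has a hydrogen atom on C1, the tert-butyl member has a tert-butyl group. C1 is the carbon of the diazo compound, which is diazomethane in the hydrogen member and its tert-butyl derivative in the tert-butyl member. C1 is double-bonded to N2, which carries the formal positive charge and is double-bonded in turn to the terminal N5, which carries the formal negative charge. The partner in both members is one terminal alkyne: C3 bears a hydrogen atom, C4 bears a difluoromethyl group, and a triple bond joins the two. Two bonds form, C1-C4 and N5-C3. C1-N2 drops to a single bond, and C4-C3 is drawn double in the product. The changed group stands directly on an atom that gains a bond, and the difluoromethyl group stands on the other end of that new bond. Each product is a five-membered ring of C1, N2, N5, C3 and C4. In the hydrogen member's product C1 is a ring methylene; in the tert-butyl member's it holds one hydrogen atom and the tert-butyl group and is a stereocentre, drawn in one configuration.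

No structure is optimised anew in the solvent model: the geometries are the gas-phase ones; the zero of both barriers is the separated molecules; at 1.0 kcal/mol or less a gap counts as too close to call; every barrier below is an electronic energy at B3LYP-D3(BJ)/def2-SVP. For the hydrogen member the barrier in the gas phase is 7.1 kcal/mol, for the tert-butyl member it is 3.7 kcal/mol: the two lie 3.4 kcal/mol apart, and the tert-butyl member has the lower barrier. In a conductor-like polarizable continuum model of toluene one finds a barrier of 8.1 kcal/mol for the hydrogen member and of 5.0 kcal/mol for the tert-butyl member; the gap is 3.1 kcal/mol, and the lower barrier is the tert-butyl member's. The change from the gas phase to the conductor-like model of toluene moves the hydrogen member's barrier by +1.0 kcal/mol and the tert-butyl member's by +1.3 kcal/mol; the tert-butyl member's barrier less the hydrogen member's makes a gap of -3.4 kcal/mol before the change and of -3.1 kcal/mol after, a move of 0.3 kcal/mol. Among 406 counted pairs that 379 reactions of the class form, the sizes of the moves have these medians: 0.9 kcal/mol for a barrier, 0.3 kcal/mol for a gap; for eight of ten gaps the move is 0.7 kcal/mol or less; the order that is called in the gas phase, in 281 pairs, stands in the conductor-like model of toluene in 261, is turned round in none and is too close to call in 20; this pair is among those counted. Should a further pair of this class come up, the estimate of the gap in the conductor-like model of toluene is the gap in the gas phase, to within 0.7 kcal/mol in eight cases of ten; a barrier by itself moves by 0.9 kcal/mol in the median, at least twice as far as a gap (0.3 kcal/mol); these numbers leave aside how near the continuum model comes to the truth. With 0.3 kcal/mol, the move of this pair's gap lies within the allowance of 0.7 kcal/mol; the order of the two holds, with the tert-butyl member the lower in the gas phase as in the conductor-like model of toluene.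

How often such an estimate holds was counted on some computed cases of the class; for further cases it may hold less often.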